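Start with what you can read off the drawing: `C[SiH:4](C)[CH2:7]/[CH:8]=[CH:5]/c1cccc([N+](=O)[O-])c1>>C[SiH:4](C)[C@H:5](c1cccc([N+](=O)[O-])c1)[CH:8]=[CH2:7]`. On the left, Si4 carries two methyl groups and one hydrogen, and it sits on C7, a methylene end. C7 is joined to C8, and C8 is double-bonded to C5. C5 bears a phenyl ring with a nitro group in the meta position. On the right, Si4 sits on C5, next to that same ring. So what must change? Si4-C5 forms and Si4-C7 breaks. C7-C8 rises to a double bond, and C8-C5 drops to a single bond. The step drawn here, read from left to right, is a 1,3-silyl shift of an allylsilane.

One saddle point lies between these two structures. How high is it? And how many correct numbers can you quote for that one height? Let us fix the starting point first: barriers are counted from the reactant at its lowest located minimum; unless something else is named they are given in electronic energy, in the gas phase, at ωB97M-V/def2-TZVP//B3LYP-D3(BJ)/def2-SVP. On that footing the calculation gives a 46.8 kcal/mol barrier in electronic energy above the reactant at its lowest located minimum at ωB97M-V/def2-TZVP//B3LYP-D3(BJ)/def2-SVP in the gas phase.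

Now walk through the kinds of energy, one at a time. What happens with zero-point energy? You now have a 45.8 kcal/mol barrier in electronic energy with zero-point energy above the reactant at its lowest located minimum at ωB97M-V/def2-TZVP//B3LYP-D3(BJ)/def2-SVP in the gas phase. And with enthalpy? Here you get a 45.4 kcal/mol barrier in enthalpy above the reactant at its lowest located minimum at ωB97M-V/def2-TZVP//B3LYP-D3(BJ)/def2-SVP in the gas phase. Going from electronic energy to enthalpy at B3LYP-D3(BJ)/def2-SVP in the gas phase lowers the barrier, counted from the reactant at its lowest located minimum, by 1.4 kcal/mol.

What about free energy? In its plain form the computed step has a 47.5 kcal/mol barrier in free energy (harmonic, 1 atm) above the reactant at its lowest located minimum at ωB97M-V/def2-TZVP//B3LYP-D3(BJ)/def2-SVP in the gas phase. Going from electronic energy to free energy (harmonic, 1 atm) at B3LYP-D3(BJ)/def2-SVP in the gas phase moves the barrier, counted from the reactant at its lowest located minimum, by 0.6 kcal/mol, which counts as about the same.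

Does the treatment of low modes matter? With that treatment you find a 46.7 kcal/mol barrier in free energy (low modes after Grimme, 1 atm) above the reactant at its lowest located minimum at ωB97M-V/def2-TZVP//B3LYP-D3(BJ)/def2-SVP in the gas phase. Going from electronic energy to free energy (low modes after Grimme, 1 atm) at B3LYP-D3(BJ)/def2-SVP in the gas phase moves the barrier, counted from the reactant at its lowest located minimum, by 0.1 kcal/mol, which counts as about the same.

One choice remains, the standard state. The standard state of a free energy tells you at what pressure or concentration each species is counted, and for a dissolved species it is a fixed concentration. Switch to that concentration and you get a 47.5 kcal/mol barrier in free energy (harmonic, 1 M) above the reactant at its lowest located minimum at ωB97M-V/def2-TZVP//B3LYP-D3(BJ)/def2-SVP in the gas phase. The low-mode treatment on the same footing gives a 46.7 kcal/mol barrier in free energy (low modes after Grimme, 1 M) above the reactant at its lowest located minimum at ωB97M-V/def2-TZVP//B3LYP-D3(BJ)/def2-SVP in the gas phase.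

Where does the step lead? The step has a 5.3 kcal/mol reaction energy in electronic energy between the minima at the two ends of the path at B3LYP-D3(BJ)/def2-SVP in the gas phase. It also has a 3.8 kcal/mol reaction energy in electronic energy between the minima at the two ends of the path at ωB97M-V/def2-TZVP//B3LYP-D3(BJ)/def2-SVP in the gas phase.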